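A first thought on seeing the structures: an imidate on the left, an amide on the right, `FC(F)(F)[C:5](=[NH:4])[O:9][CH2:8]/[CH:1]=[CH:3]\c1cccnc1>>FC(F)(F)[C:5]([NH:4][C@H:3](c1cccnc1)[CH:1]=[CH2:8])=[O:9]`. As drawn, from left to right, this step is a [3,3]-sigmatropic rearrangement of an allylic imidate to an amide (the Overman type).

Take the drawing atom by atom. On the left, C5 carries a trifluoromethyl group, a double bond to N4 and a single bond to O9. O9 is joined to C8, C8 to C1, and C1 to C3 by a double bond, and C3 bears a pyridine ring. Six atoms take part: N4, C5, O9, C8, C1 and C3. To get from left to right, O9-C8 breaks and N4-C3 forms. C5-O9 rises to a double bond and N4-C5 drops to a single bond. C8-C1 rises to a double bond and C1-C3 drops to a single bond. On the right, C3 carries N4, the pyridine ring, one hydrogen and C1, and C8 is a methylene end.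

From these drawings the forecaster reasoned that the amide should be much more stable than the imidate. The forecaster argued that the trifluoromethyl group should weaken the carbon-oxygen bond at O9 and that it should lower the barrier. The forecaster reasoned that the pyridine ring should stabilize positive character building at C3. The forecaster reasoned that nothing around the molecule would stabilize separated charge, so the barrier should stay up. The forecaster concluded that the transition state should be early because the amide should be so much more stable. The forecaster reasoned that the electron-poor trifluoroacetyl part and the cation-friendly pyridine ring should give the saddle point a dissociative character. It pictured the carbon-oxygen bond stretched and the nitrogen-carbon bond still long.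

Now to the calculation. Unless something else is named, an energy here is a free energy (low modes after Grimme, 1 M) at M06-2X/def2-TZVP on geometries from B3LYP-D3(BJ)/def2-SVP in the gas phase, and a barrier is counted from the reactant at its lowest located minimum. Across the step it gives a reaction energy of -14.3 kcal/mol in free energy (low modes after Grimme, 1 M) between the separate, relaxed molecules of the two sides at M06-2X/def2-TZVP//B3LYP-D3(BJ)/def2-SVP in the gas phase. The climb to the saddle point comes out as a barrier of 40.1 kcal/mol in free energy (low modes after Grimme, 1 M) above the reactant at its lowest located minimum at M06-2X/def2-TZVP//B3LYP-D3(BJ)/def2-SVP in the gas phase. The blind forecast of 25.5 kcal/mol for the barrier in free energy (low modes after Grimme, 1 M) above the reactant at its lowest located minimum at M06-2X/def2-TZVP//B3LYP-D3(BJ)/def2-SVP in the gas phase was 14.6 kcal/mol too low.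

Next, the bond that breaks. It starts from an O9-C8 distance of 1.45 Å at the reactant end of the path, and the optimised saddle point has an O9-C8 distance of 2.08 Å at the transition state. The forecast of 2.02 Å for O9-C8 was 0.06 Å too short, which counts as a hit.

The new bond comes to an N4-C3 distance of 1.46 Å at the product end of the path, and the saddle point structure has an N4-C3 distance of 2.27 Å at the transition state. The forecast of 2.25 Å for N4-C3 was 0.02 Å too short, which counts as a hit.

At the transition state the reacting atoms form a ring of six atoms, a chair, with a single imaginary frequency of 354i cm-1. Of the stretching of the two forming and breaking bonds in the imaginary mode, N4-C3 makes up 47%. The path has a single stage.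

How far have the bonds come at that point? By bond order is meant the Wiberg bond order in the IAO basis, by charge the IAO charge, at B3LYP-D3(BJ)/def2-SVP. The two bonds that form and break stand at an N4-C3 bond order of 0.27 at the transition state and an O9-C8 bond order of 0.30. Around the imidate carbon C5 sit a C5-O9 bond order of 1.43 and an N4-C5 bond order of 1.53. Along the allyl chain stand a C8-C1 bond order of 1.50 and a C1-C3 bond order of 1.41. Measured against the two ends of the path, N4-C3 has made 28% of its change in bond order. For the bond that breaks, O9-C8 has made 67% of its change in bond order. The two forming and breaking bonds have made 48% of their change in bond order on average. The blind forecast that the transition state would be early does not hold: the saddle point is central.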